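Bonds by label in `CC(C)(C)[C@@H:8]1[C:4](=O)[CH:5]=[C:9]1Cl>>CC(C)(C)/[CH:8]=[C:9](/Cl)[CH:5]=[C:4]=O`: C4-C8 has to break, and no pair of atoms that stand apart on the left gets joined on the right.

As drawn, from left to right, this step is an electrocyclic ring opening of a cyclobutenone to a vinylketene.

Note to self on the left side: it is a four-membered all-carbon ring carrying a ketone, a ring double bond, a chlorine and a tert-butyl group. By label, the ring runs C8, C4, C5, C9 and closes back on C8. C4 is the carbonyl carbon. C5 bears one hydrogen and is double-bonded to C9, which carries the chlorine. C8 bears the tert-butyl group and one hydrogen, and it is the one stereocentre, drawn with a defined configuration. The right side is an open chain with no ring, ending in the ketene unit at C4 and its oxygen. Along that chain, C4-C5 rises to a double bond, C9-C8 rises to a double bond, and C5-C9 drops to a single bond. On the right, C8 is no stereocentre, and across C9-C8 the tert-butyl group stands trans to the chlorine.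

Electronic energies in the gas phase are used throughout; only the level of the energy changes: the geometries are those of B3LYP-D3(BJ)/def2-SVP; a reaction energy is the difference between the reactant and the product, each at its lowest located minimum. This step's reaction energy is 1.5 kcal/mol at B3LYP-D3(BJ)/def2-SVP and 3.2 kcal/mol at ωB97M-V/def2-TZVP; the shift is +1.7 kcal/mol. Within the class, over 919 counted steps, the same change of level shifts the reaction energy by +2.6 kcal/mol in the median, by +1.2 kcal/mol to +4.1 kcal/mol in eight of ten; this step is among those counted and lies inside that span. With a further step of this class in hand, the reaction energy at ωB97M-V/def2-TZVP is estimated as the one at B3LYP-D3(BJ)/def2-SVP plus 2.6 kcal/mol, allowing 1.5 kcal/mol, as far as that span reaches from the median; the margin is on the shift between the two levels alone, not on how accurate either level is. This step by the rule: 1.5 kcal/mol plus 2.6 kcal/mol comes to 4.1 kcal/mol; the value computed at ωB97M-V/def2-TZVP is 3.2 kcal/mol; 0.9 kcal/mol apart, inside the margin.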